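Here is the nickel step from the catalytic cycle that I want you to look at: `[Ni:2](<-[C:6]1N(c2c(cccc2C(C)C)C(C)C)C=CN1c1c(cccc1C(C)C)C(C)C)([Cl:4])[CH2:3][CH2:1]c1cnc2[nH]c(=O)n(C3CCCCC3)c2n1>>[NiH:2]<-1(<-[CH:1](=[CH2:3]1)c1cnc2[nH]c(n(C3CCCCC3)c2n1)=O)([Cl:4])<-[C:6]1N(c2c(C(C)C)cccc2C(C)C)C=CN1c1c(C(C)C)cccc1C(C)C`. As drawn, Ni2-H1 forms, and C1-H1 breaks; C1 joins Ni2 as part of the bound alkene. In kind, the step is a beta-hydride elimination at nickel. At the start Ni2 holds a bis(diisopropylphenyl) imidazolylidene carbene and chloride. Behind energies and coordinates stands a neural network potential, OrbMol v2. At the start H1 and C1 are held by Ni2 in an agostic contact, which the drawing does not show. Ni2 also holds C3, a methylene carbon, and C3-C1 leads on to a pyrazine ring fused to an imidazolone ring that carries a cyclohexyl group on nitrogen. Treat that heterocycle as the cargo riding on the alkene at the end of the step.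

The forecaster had the structures, the type of step, the method and a remark on the start, and no number. The forecaster read the start as a neutral, T-shaped divalent nickel centre whose open site was already filled by the C1-H1 bond, and took much of the cost of bringing H1 to the metal as paid. It judged that only a short motion remained, with C1-H1 stretching, H1 sliding onto Ni2 and C1 swinging in as C3-C1 gained double-bond character, and it expected a small barrier from that. It reasoned that H1 arrived opposite chloride, a weak donor that put up little competition for the new hydride, while the alkene stayed opposite the strongly donating carbene, which fed the metal electrons for back-donation. It expected the electron-poor fused ring on C1 to make the alkene a better acceptor and to steady the late part of the path. The wide aryl wings favoured a low-coordinate centre and seemed no great hindrance, though C1 and its large substituent might feel some crowding. Trading a carbon-hydrogen bond and a carbon-metal bond for a hydride and an alkene hold looked slightly uphill, and the forecaster took Ni2-H1 at the saddle to be almost finished.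

Start with the distances around the metal. C1-H1 is 1.23 Å in the first minimum. Ni2-C1 is 2.11 Å in the first minimum. Ni2-H1 is 1.60 Å in the first minimum, 1.45 Å in the transition structure and 1.45 Å in the second minimum. On Ni2-H1 at the transition state the forecaster named 1.46 Å, which is 0.01 Å too long. No length is given for C1-H1 at the transition state, where the method is less sure. Ni2-C3 goes from 1.88 Å in the first minimum to 2.00 Å at the saddle. At the transition state C3-C1 stands at 1.39 Å; it is 1.47 Å in the first minimum and 1.36 Å in the second minimum. Ni2-C6 is 1.95 Å in the first minimum, 1.90 Å in the transition state and 1.86 Å in the second minimum. At the transition state Ni2-Cl4 is 2.23 Å; it is 2.18 Å in the first minimum and 2.26 Å in the second minimum. On Ni2, C3 lies opposite C6 at the start and the former H1 opposite Cl4 at the end, and no rearranged form was calculated.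

Now the energies, the figures you care about. OrbMol v2 was fitted to ωB97M-V/def2-TZVPD, and a small network taught at this level on like steps corrected the electronic energies. All three points were computed with paired spins, as a singlet. Numbers mean gas-phase electronic energy, counted from the starting form. The step crosses a 2.8 kcal/mol barrier. The path began from one initial conformer. The step ends 1.4 kcal/mol above its start. Now the scorecard for the forecast. The forecast of 6.0 kcal/mol for the barrier ended up 3.2 kcal/mol too high. The forecast of 2.0 kcal/mol for end minus start lay 0.6 kcal/mol too high. One barrier of the step, forward or back, is near the error of the method. Electronic energies contain no zero-point energy, while a hydrogen moves in this step. The reverse barrier stays below one kcal/mol once zero-point energy is added. Just this step of the cycle was calculated.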